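`CC/[CH:4]=[N+:9](/C)[CH2-:7].C/[CH:2]=[CH:8]/CO`

Five atoms make up the ring in which the bonds change: C4, N9 and C7 from one partner, C2 and C8 from the other. As drawn, the reaction is `CC/[CH:4]=[N+:9](/C)[CH2-:7].C/[CH:2]=[CH:8]/CO>>CC[C@@H:4]1[N:9](C)[CH2:7][C@@H:2](C)[C@@H:8]1CO`. As drawn, from left to right, this step is a 1,3-dipolar cycloaddition of an azomethine ylide to an alkene.

One partner, `CC/[CH:4]=[N+:9](/C)[CH2-:7]`, holds the chain of C4, N9 and C7. N9 bears a methyl group and the formal positive charge. C7 is a methylene end with the formal negative charge. C4 bears an ethyl group and is double-bonded to N9. The other partner, `C/[CH:2]=[CH:8]/CO`, has a double bond between C2 and C8. C2 bears a methyl group and C8 a hydroxymethyl group.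

The product, `CC[C@@H:4]1[N:9](C)[CH2:7][C@@H:2](C)[C@@H:8]1CO`, is a ring of five atoms with N9 in it, and it has three stereocentres, at C4, C2 and C8. Two bonds form: C4-C8 and C7-C2. Each joins a carbon of one partner to a carbon of the other. C4-N9 drops to a single bond. C8-C2 drops to a single bond. N9 keeps its methyl group and its bonds to C4 and C7, and it carries no formal charge in the product. The transition state is endo, with the methyl group on C2 as the reference group.

Energies and bond orders come next. Here the level is B3LYP-D3(BJ)/def2-SVP in the gas phase, energies are told in electronic energy and a barrier is measured from the complex of the two partners, save where something else is named. Charges are IAO charges and bond orders are Wiberg bond orders in the IAO basis. Where do C4 and C8, and C7 and C2, stand at a point on the climb? At 25% of the stretch of the path in which the bonds change, the electronic energy at B3LYP-D3(BJ)/def2-SVP in the gas phase is 4.2 kcal/mol above the complex of the two partners, with C4-C8 at 2.72 Å (bond order 0.12), C7-C2 at 2.70 Å (0.13).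

Where does the transition state lie? The transition state lies at 42% of the stretch of the path in which the bonds change.

How high is it? The calculation finds a 5.6 kcal/mol barrier above the complex of the two partners, in electronic energy at B3LYP-D3(BJ)/def2-SVP in the gas phase. Beside it stands a 7.9 kcal/mol barrier above the complex of the two partners, in electronic energy at ωB97M-V/def2-TZVP//B3LYP-D3(BJ)/def2-SVP in the gas phase.

How far have the bond changes come at that point? Judged by how far the bond changes have come at the transition state, 26% on average (under 40% early, over 60% late), the transition state is early; the per cent of the stretch says where it lies on the way, which is another measure.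

The path has a single stage.

Beyond the transition state, the pairs to look at are again C4 with C8 and C7 with C2. At 97% of the stretch of the path in which the bonds change, the electronic energy at B3LYP-D3(BJ)/def2-SVP in the gas phase is 38.7 kcal/mol below the complex of the two partners, with C4-C8 at 1.82 Å (bond order 0.87), C7-C2 at 1.63 Å (0.94).

At 97% of that stretch the path is not yet at its end: the energy there lies 18.1 kcal/mol above the minimum at the product end of the path. The step has a reaction energy of -56.8 kcal/mol between the minima at the two ends of the path, in electronic energy at B3LYP-D3(BJ)/def2-SVP in the gas phase.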